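How high is the barrier of this step, and where do the moving protons sit at the transition state?

Start with what the forecaster had. It could see the drawn structures and the list of bonds that change, and it could see no number of the calculation. Here is the step as drawn: `Cc1ccc(OC[C@@H](O)[C@@H]2CCCC[N@@H+:10]2[C@@:11](C)(Oc2ccccc2)[O-:1])cc1.[nH:7]1cccc[c:2]1=[O:8]>>c1ccc(O[C@:11]([N:10]2[C@@H](CCCC2)[C@@H](COc2ccc(cc2)C)O)([OH:1])C)cc1.c1ccc[n:7][c:2]1[OH:8]`

The change drawn is a proton relay via 2-pyridone which converts a zwitterionic tetrahedral adduct into the neutral one.

Read the structures before anything else. In the substrate, N10 carries H10 and a positive charge, and O1 on C11 carries a negative charge. C11 also bears a methyl group and a phenoxy group. The side chain holds an alcohol and an aryl ether, and neither stands among the changing bonds. The pyridone has H7 on N7, and O8 is double-bonded to C2. Across the arrow, O1-H7 and H10-O8 form, while N10-H10 and N7-H7 break. In the products, N10 is a neutral amine nitrogen, O1 is a hydroxyl oxygen on C11, and the pyridone ring has its hydrogen on O8 and none on N7.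

From these drawings the forecaster reasoned that opposite charges on atoms bonded to the same carbon would be very unfavourable. It argued that neutralising both charges should release far more energy than the pyridone would spend on becoming its hydroxy tautomer. The forecaster concluded that the step should be strongly downhill and that the barrier should be very small.

For the geometry, the forecaster thought that O1 would pull hardest on H7. That pull should build negative charge on the pyridone and make O8 more basic, which should then draw H10 off N10. An early saddle point was expected for so strongly downhill a step. At that saddle point H10 should belong mainly to N10, with N10-H10 only modestly stretched. H10-O8 should be long but should form a tight contact.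

Now to the calculation.

The source of both energies and geometries is OrbMol v2, a neural network potential.

The scale is gas-phase electronic energy, from the starting minimum, where nothing else is named; at the start of the path the molecules form one complex.

The step as a whole has a reaction energy of -0.6 kcal/mol between the two end minima, where the products lie together as one complex. At this level, and between these minima, the step is less downhill than the forecaster expected. The calculation returns a barrier of 5.3 kcal/mol. The blind forecast of 3.0 kcal/mol for the barrier turned out 2.3 kcal/mol too low. The path started from one initial conformer.

Turn to the geometry, beginning with the proton that leaves the pyridone. The reactant has an N7-H7 distance of 1.04 Å at the reactant end of the path, and the saddle point has N7-H7 measuring 1.36 Å at the saddle. On its partner O1, the saddle point shows an O1-H7 distance of 1.15 Å at the saddle point, and the product shows O1-H7 of length 1.00 Å at the product end of the path.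

Bond orders are Wiberg values, from GFN2-xTB. For this proton the saddle point carries an O1-H7 bond order of 0.51 in the transition state and an N7-H7 bond order of 0.35. For the other proton, H10, the same structure carries an N10-H10 bond order of 0.71 and an H10-O8 bond order of 0.17. Two carbon-oxygen bonds belong to this picture as well, with a C11-O1 bond order of 1.15 and an O8-C2 bond order of 1.40.

What remains are the lengths around H10. The reactant has N10-H10 measuring 1.04 Å at the reactant end of the path, and the optimised saddle point shows an N10-H10 distance of 1.09 Å in the transition state. The forecast of 1.12 Å for N10-H10 lay 0.03 Å too long. Across from N10 stands O8, where the product has H10-O8 of length 1.00 Å at the path's product end, and the saddle point has H10-O8 at 1.52 Å in the transition structure. The guess of 1.50 Å for H10-O8 turned out 0.02 Å too short. The potential was fitted to ωB97M-V/def2-TZVPD. To agree with DFT on like steps, the energy of the saddle point was lowered by three tenths of a kcal/mol.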